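Look first at what sits beside the ring: a sulfonyl group on its nitrogen and a carbamate arm on the neighbouring carbon, both in this drawing: `n1(cncc1)CCCNC(=O)O[CH2:4][C@@H:1]1[CH2:6][CH2:3][CH2:5][CH2:7][N:2]1S(c1ccc(Cl)cc1)(=O)=O`. The sulfonyl group on N2 leads out to a benzene ring that carries a chlorine opposite the sulfur. C1, a stereocentre, carries the methylene C4, and C4 leads through an oxygen to the carbamate carbonyl. From the carbamate nitrogen, a propyl chain runs on to an imidazole ring. Now follow the ring itself: C1-C6, C6-C3, C3-C5, C5-C7, C7-N2, and N2 joins back onto C1. C6, C3, C5 and C7 are plain methylene carbons, which leaves both substituents on the bonded neighbours C1 and N2. Start and end are drawn alike, every bond stays in place, and the fold of the ring is what changes. What happens here is a piperidine ring moving out of its chair. The drawing leaves you some questions: where does the arm on C1 stand, what shape does the ring reach, and what does N2 do along the way? Keep those in mind as you read on. The source of geometries and energies is OrbMol v2, which is a neural network potential. Where does the arm point at the outset? C4 on C1 is axial in the starting chair. The path starts from this chair, which need not be the lower one. What shapes bound this step? A chair lies at the start and a twist-boat at the end. And the nitrogen, what does it do? The sum of the three bond angles at N2 reads 354° at the saddle point, against about 355° in the chair and about 350° in the twist-boat. How deep is the fold of the ring at each point? The total pucker of the ring goes from 0.54 Å in the chair to 0.54 Å at the transition state and to 0.76 Å in the twist-boat. The potential approximates ωB97M-V with def2-TZVPD. With the shapes in hand, you can turn to the energy profile. The scale is gas-phase electronic energy, from the first minimum. What stands between the minima? The ring must pass a saddle point 9.7 kcal/mol above the start. The path was followed from a single starting conformer. Where does the step end? The second minimum sits 3.5 kcal/mol above the first. From the twist-boat, the ring faces 6.2 kcal/mol for the reverse step. The step stops before the opposite chair, which was not calculated.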